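The bonds we have to account for all stand in `CC[NH:8]C.C[CH2:3][OH:6]>>C[CH3:3].CC[N@@H+:8](C)[O-:6]`. O6-N8 forms and C3-H6 forms, while O6-H6 breaks and C3-O6 breaks. That makes four bonds changing in the same step, two made and two lost.

Let us read the atoms on the board. On the left, N8 of `CC[NH:8]C` carries a hydrogen, an ethyl group and a methyl group, and in `C[CH2:3][OH:6]` O6 stands between C3 and H6. On the right, O6 is bound to N8 alone and bears a formal negative charge, and N8 keeps its hydrogen and both carbon groups and bears the formal positive charge. The former H6 now stands on C3, and the two carbons of `CC` are what remains of the other partner.

So what do we want to know? How high is the saddle point of this step, what does the reaction energy come to, and how far do these numbers differ from level to level?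

We take our structures from one place: the saddle point and the minima on both sides are optimised at B3LYP-D3(BJ)/def2-SVP, and every other level is a single point on those geometries. The level is B3LYP-D3(BJ)/def2-SVP in the gas phase and the energies are given in electronic energy, unless something else is named; a barrier is counted from the separated molecules. For the saddle point, the calculation finds a barrier of 84.6 kcal/mol in electronic energy above the separated molecules at B3LYP-D3(BJ)/def2-SVP in the gas phase. Beside it stands a reaction energy in electronic energy between the separate, relaxed molecules of the two sides at B3LYP-D3(BJ)/def2-SVP in the gas phase that comes to 43.3 kcal/mol.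

What does the dispersion term do on this saddle point? At B3LYP-D3(BJ)/def2-SVP, in electronic energy, the D3(BJ) dispersion term lowers the barrier, counted from the separated molecules, by 3.5 kcal/mol. Now we take that term away from the same structures, and the board reads a barrier of 88.1 kcal/mol in electronic energy above the separated molecules at B3LYP/def2-SVP//B3LYP-D3(BJ)/def2-SVP in the gas phase. For the two sides we write down a reaction energy in electronic energy between the separate, relaxed molecules of the two sides at B3LYP/def2-SVP//B3LYP-D3(BJ)/def2-SVP in the gas phase that comes to 44.2 kcal/mol.

Next we change functional and basis set at once and keep the geometries. What does M06-2X/def2-TZVP give? Here the saddle point comes out with a barrier of 96.8 kcal/mol in electronic energy above the separated molecules at M06-2X/def2-TZVP//B3LYP-D3(BJ)/def2-SVP in the gas phase. The two sides are separated by a reaction energy in electronic energy between the separate, relaxed molecules of the two sides at M06-2X/def2-TZVP//B3LYP-D3(BJ)/def2-SVP in the gas phase that comes to 42.9 kcal/mol. Going from B3LYP-D3(BJ)/def2-SVP to M06-2X/def2-TZVP//B3LYP-D3(BJ)/def2-SVP, in electronic energy in the gas phase, raises the barrier, counted from the separated molecules, by 12.2 kcal/mol.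

One more level goes on the board, on those same structures. With ωB97M-V/def2-TZVP we have a barrier of 94.0 kcal/mol in electronic energy above the separated molecules at ωB97M-V/def2-TZVP//B3LYP-D3(BJ)/def2-SVP in the gas phase. Next to that we note a reaction energy in electronic energy between the separate, relaxed molecules of the two sides at ωB97M-V/def2-TZVP//B3LYP-D3(BJ)/def2-SVP in the gas phase that comes to 42.4 kcal/mol. Going from B3LYP-D3(BJ)/def2-SVP to ωB97M-V/def2-TZVP//B3LYP-D3(BJ)/def2-SVP, in electronic energy in the gas phase, raises the barrier, counted from the separated molecules, by 9.4 kcal/mol.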